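Student: Starting from `C/[C:8](C[CH:2]=[C:7]=O)=[CH:1]\O>>C[C:8]12C[CH:2]1[C:7](=O)[CH:1]2O`, how far does the barrier of this ring closure depend on the kind of calculation, and what should I allow for on a next step of its kind?

Tutor: Two new bonds have to be made, C8-C2 and C1-C7, and C8-C1 drops to a single bond and C2-C7 drops to a single bond. The steps classed with this one are steps that start from one molecule, taken from a public data set and computed anew; they share one pattern of bonds with it: two carbon-carbon bonds form and two carbon-carbon double bonds become single bonds. The class takes in which changing bonds share an atom and leaves out all else in a structure; in size the members go up to 9 non-hydrogen atoms.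

Now to the molecule itself. The reactant is an open, neutral chain with an enol at one end and a ketene at the other. In the enol part, C1 bears a hydroxyl group and one hydrogen, and its double-bond partner C8 bears a methyl group. In the ketene part, C2 bears one hydrogen, and C7 bears the oxygen. A single methylene group links C8 to C2. The reacting atoms C1, C2, C7 and C8 form a ring of four atoms at the saddle point. The product is a bicyclic ketone: a three-membered ring of C8, C2 and the methylene carbon shares the new bond C8-C2 with a four-membered ring that holds C1 and C7. C8 now bears four carbon neighbours, C1 the hydroxyl group and one hydrogen, and C7 the ketone oxygen.

On geometries from B3LYP-D3(BJ)/def2-SVP throughout: electronic energies in the gas phase, with barriers from the minimum at the reactant end of the path. 23.6 kcal/mol at B3LYP/def2-SVP, 22.6 kcal/mol at B3LYP-D3(BJ)/def2-SVP: this step's barrier moves by -1.0 kcal/mol between the two. Among the 53 steps of its class computed alike the median move is -0.3 kcal/mol; between -1.6 kcal/mol and +0.1 kcal/mol lie eight of ten: this step lies inside that span. A small median move, -0.3 kcal/mol: the allowance is what to mind; take the barrier at B3LYP/def2-SVP of a next step computed alike and add the median of its class; the barrier at B3LYP-D3(BJ)/def2-SVP should lie within 1.3 kcal/mol of that: in the class itself that held for eight of ten or more of the steps. With nothing added this step's barriers at B3LYP/def2-SVP and at B3LYP-D3(BJ)/def2-SVP lie 1.0 kcal/mol apart; the class's median added gives a sum of 23.3 kcal/mol, 0.7 kcal/mol away: within the allowance. This step belongs to the 53 steps counted.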